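The bonds to reckon with carry their labels in the reaction as drawn: `COC(=O)[C:8](C#N)=[N+:4]=[N-:1].N#CC[CH:5]=[CH2:7]>>COC(=O)[C@:8]1(C#N)[N:4]=[N:1][C@H:5](CC#N)[CH2:7]1`. Two bonds have to be made, C8-C7 and N1-C5, and no bond is broken outright. C8-N4 drops to a single bond, and C7-C5 drops to a single bond. N4-N1 is drawn as a double bond on both sides of the arrow.

Take the two starting materials one at a time. On the left stands the diazo compound `COC(=O)[C:8](C#N)=[N+:4]=[N-:1]`. Its carbon, C8, carries the methyl ester and the cyano group and has no hydrogen. N4, in the middle of the diazo unit, bears the formal plus charge, and N1, at its end, bears the formal minus charge. The other reactant is the alkene `[CH2:7]=[CH:5]CC#N`. C7 is its methylene end, and C5 is the inner alkene carbon, which carries one hydrogen and the cyanomethyl group. The ester and both cyano groups take part in none of the bonds that change.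

Now join the two as the labels say. C8 bonds to the methylene end C7, N1 bonds to C5, and both new bonds form in the same step. Walk round the product `COC(=O)[C@@:8]1(C#N)[CH2:7][C@@H:5](CC#N)[N:1]=[N:4]1`: from C8 to N4, on to N1, C5 and C7, and back to C8. That is a ring of five atoms with a double bond between the two nitrogens, and the drawing has no formal charges left. Nothing leaves: every atom of the two reactants is still there in the product. In the transition state the ester carbonyl group is s-trans to the reacting C8-N4 double bond, and at that saddle point the reacting atoms form a ring of five atoms. How high is that saddle point?

Energies are electronic, at B3LYP-D3(BJ)/def2-SVP; the barrier is counted from the complex of the two partners; each number in a solvent rests on single points at the gas-phase geometries and is set against the gas phase; 0.5 kcal/mol or less counts as about the same. The calculation gives this step a barrier of 21.1 kcal/mol in the gas phase. The ring carbons C8 and C5 carry the side groups, and C7 carries two hydrogens. For acetonitrile, the conductor-like model raises the barrier by 0.6 kcal/mol; SMD raises it by 0.3 kcal/mol: the second counts as about the same as in the gas phase. For toluene, the conductor-like model raises the barrier by 0.3 kcal/mol; SMD raises it by 0.3 kcal/mol: both count as about the same as in the gas phase. In the conductor-like model the barrier comes out about the same in acetonitrile and in toluene: 0.3 kcal/mol apart. By charge is meant the IAO charge. The labelled atoms are C8, N4 and N1 of the diazo unit and C5 and C7 of the alkene, and the bonds that change at them are C8-C7, N1-C5, C8-N4, C7-C5 and N4-N1, the last in its computed bond order but not in the drawing. At the transition state the labelled atoms bear 0.24 e less charge, signs aside, than at the reactant end of the path. Take 100 steps computed alike whose labelled atoms bear over 0.10 e less charge, signs aside, at the transition state: acetonitrile in the conductor-like model lowers the barrier in 31 of them, leaves it about the same in 36 and raises it in 33; this step is among the 33 with the higher barrier; in SMD acetonitrile leaves this step's barrier about the same.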